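Bonds to make and break, reading `CC[N+:4](=[CH2:6])[O-:3].C/[CH:5]=[N:2]/C>>CC[N:4]1[CH2:6][N:2](C)[C@@H:5](C)[O:3]1`: C6-N2 and O3-C5 are the two that form, and no bond breaks outright as drawn. As drawn, from left to right, this step is a 1,3-dipolar cycloaddition of a nitrone to an imine.

Start with the nitrone. N4 carries an ethyl group and a formal plus charge. It is double-bonded to C6, a methylene end, and single-bonded to O3, which carries the formal minus charge. The atoms to keep an eye on here are the chain C6, N4, O3, with C6 and O3 as its two ends.

Now the imine, a neutral molecule with no formal charges. C5 carries a methyl group and one hydrogen and is double-bonded to N2, and N2 carries the second methyl group. The two methyl groups are drawn trans across that double bond.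

Note the pairing of ends: the methylene carbon C6 bonds to the imine nitrogen N2, and the oxygen O3 bonds to the imine carbon C5. C6-N4 drops to a single bond, and N2-C5 drops to a single bond. N4 and O3 are joined by a single line on each side of the arrow. The transition state is endo, and at the saddle point the reacting atoms form a ring of five atoms.

New in the product is a saturated ring of five atoms, running N4, C6, N2, C5, O3 and back to N4. Formal charges are gone from N4 and O3, C5 is now a stereocentre drawn with one defined configuration, and C6 is a ring methylene between N4 and N2.

Geometries from B3LYP-D3(BJ)/def2-SVP; on them electronic energies in the gas phase, barriers from the separated molecules. This step's barrier reads 17.2 kcal/mol at M06-2X/def2-TZVP and 16.5 kcal/mol at ωB97M-V/def2-TZVP, a move by -0.7 kcal/mol. In its class, 47 steps computed alike, the same change comes to -0.6 kcal/mol in the median and to between -1.1 kcal/mol and -0.2 kcal/mol in eight of ten: this step lies inside that span. For a next step of this class computed alike: add the class's median to the barrier at M06-2X/def2-TZVP and allow for 0.5 kcal/mol: in eight of ten or more of these steps the sum lay that near the barrier at ωB97M-V/def2-TZVP. On this step itself 17.2 kcal/mol with the median added gives 16.6 kcal/mol, 0.1 kcal/mol from the 16.5 kcal/mol at ωB97M-V/def2-TZVP: within that allowance; taken as it is, the barrier at M06-2X/def2-TZVP misses that at ωB97M-V/def2-TZVP by 0.7 kcal/mol; this step is itself among the 47 steps counted.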